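I start with what is drawn in `CO[C:6]1=[C:4](C)[CH2:5][S:8](=O)(=O)[CH2:1]1`. The ring has five atoms. It runs from S8 to C1, on to C6 and C4, then through C5 back to S8. S8 carries two oxygens. C1 and C5 are methylene carbons, and each is bonded to S8. A double bond joins C6 and C4. C6 bears the methoxy group and C4 bears the methyl group. So C1 is the neighbour of the methoxy carbon, and C5 is the neighbour of the methyl carbon.

Now I list the changes. C5-S8 breaks. C1-S8 breaks. C5-C4 rises to a double bond. C6-C1 rises to a double bond. C4-C6 drops to a single bond. The ring is gone at the end. I am left with the diene `C=C(C)C(=C)OC` and the small molecule `O=S=O`.

What would one expect from these structures alone? One would expect a single concerted stage with no intermediate. The forecaster reasoned that both bonds to sulfur would have to stretch at once while the pi system reorganized. A concerted path should cost less than simple bond homolysis. The forecaster guessed a figure for the barrier on these lines as well. The methoxy group was thought to conjugate with C1 as C1-S8 lengthened. The methyl group on C4 was thought to give C5 only weak support. The forecaster concluded that C1-S8 would run ahead of C5-S8. The transition state was expected to have both bonds to sulfur already stretched. The forecaster judged that it would sit past the midpoint and called that late.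

Those are the expectations. Now I walk the path, and I fix my terms first. The level is B3LYP-D3(BJ)/def2-SVP in the gas phase and the energies are given in electronic energy, unless something else is named; a barrier is counted from the minimum at the reactant end of the path. The bond orders are of Wiberg's kind, in the IAO basis and the charges are IAO charges.

I watch the two bonds to sulfur, since they are the ones that break. Where do they stand on the climb? At 23% of the stretch of the path in which the bonds change the electronic energy at B3LYP-D3(BJ)/def2-SVP in the gas phase is 12.5 kcal/mol above the minimum at the reactant end of the path, with C5-S8 at 2.06 Å (bond order 0.59), C1-S8 at 1.92 Å (0.66).

Next I want the saddle point. Where does it lie? The transition state lies at 48% of the stretch of the path in which the bonds change. The blind forecast that the transition state would be late does not hold: judged by how far the bond changes have come, the transition state is central.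

I stay in this region and look at the same two bonds once more. At 50% of the stretch of the path in which the bonds change the electronic energy at B3LYP-D3(BJ)/def2-SVP in the gas phase is 17.9 kcal/mol above the minimum at the reactant end of the path, with C5-S8 at 2.39 Å (bond order 0.31), C1-S8 at 2.09 Å (0.49).

How high is the climb? The calculation gives a 17.9 kcal/mol barrier in electronic energy above the minimum at the reactant end of the path at B3LYP-D3(BJ)/def2-SVP in the gas phase. Right beside it stands a 31.4 kcal/mol barrier in electronic energy above the minimum at the reactant end of the path at ωB97M-V/def2-TZVP//B3LYP-D3(BJ)/def2-SVP in the gas phase. On the height, the blind forecast of 32.0 kcal/mol for the barrier in electronic energy above the minimum at the reactant end of the path at B3LYP-D3(BJ)/def2-SVP in the gas phase lies 14.1 kcal/mol over the calculated value.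

One question is left for me. Do the two bonds to sulfur change one after the other? I take each bond's midpoint in turn. C5-S8 reaches half of its change at 43% of the stretch of the path in which the bonds change. C1-S8 reaches half of its change at 57% of that stretch. As to the sequence, the blind forecast that C1-S8 would change before C5-S8 along the path has the numbers leaning against it: they put C5-S8 ahead, though not by enough on every measure for a firm call.

Last, I look at the shape of the whole path from the ring to the two products. The forecast that the path would run in one stage holds: the path runs in one stage.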